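Formamide, `N[CH:4]=O`, has an amino group and a carbonyl oxygen on C4, which also holds H4. The other molecule, `[H]/[N:6]=[CH:5]/[C:3](N)=[C:7]=C`, is an allene with an imine attached: C3 carries an amino group and the imine carbon C5, C7 is the middle carbon of the allene with a methylene end beyond it, and N6, the imine nitrogen, holds one hydrogen. The reaction as drawn is `N[CH:4]=O.[H]/[N:6]=[CH:5]/[C:3](N)=[C:7]=C>>C=[C:7]([C:4](N)=O)/[C:3](N)=[CH:5]\[NH2:6]`.

Sorted by what happens to the bonds, this step stands with steps that start from two molecules, from a public data set, recomputed alike, in which likewise a carbon-carbon bond forms, a hydrogen-nitrogen bond forms, a carbon-hydrogen bond breaks, a carbon-carbon single bond becomes a double bond, a carbon-carbon double bond becomes a single bond and a carbon-nitrogen double bond becomes a single bond. The sorting looks at the changing bonds and at which of them share an atom, at nothing beyond in the molecules; the members hold up to 9 non-hydrogen atoms.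

The C4-H4 bond breaks and N6-H4 forms, which moves H4 from the formamide carbon to the imine nitrogen. In the same step C4-C7 forms, joining the formamide carbon to the middle carbon of the allene. N6-C5 drops to a single bond, C3-C5 rises to a double bond, and C3-C7 drops to a single bond. At the saddle point the reacting atoms form a ring of six atoms. What is new in the product, `C=[C:7]([C:4](N)=O)/[C:3](N)=[CH:5]\[NH2:6]`, is an amide carbon on C7, which now bears C4, C3 and the methylene end, and an amino group on C5, made of N6 with the former H4 and its original hydrogen.

The geometries come from B3LYP-D3(BJ)/def2-SVP; the barriers, electronic energies in the gas phase, count from the separated molecules. Between B3LYP/def2-SVP and B3LYP-D3(BJ)/def2-SVP this step's barrier moves by -7.0 kcal/mol: from 31.5 kcal/mol to 24.5 kcal/mol. The 51 steps of its class computed alike show -6.1 kcal/mol in the median for that change, eight of ten between -7.5 kcal/mol and -5.0 kcal/mol: this step lies inside that span. For a next step of this class computed alike, add the class's median to its barrier at B3LYP/def2-SVP and allow 1.4 kcal/mol either way for the barrier at B3LYP-D3(BJ)/def2-SVP: in the class itself that held for eight of ten or more of the steps. Taken as it is, this step's barrier at B3LYP/def2-SVP misses the one at B3LYP-D3(BJ)/def2-SVP by 7.0 kcal/mol; once the median is added the distance is 0.9 kcal/mol (the sum: 25.4 kcal/mol): within the allowance. This step is one of the 51 steps counted.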